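Let us start with what is drawn. The diene `[CH2:2]=[CH:8]/[CH:4]=[CH:9]/C` carries a methyl group on C9, while its other end, C2, is a plain methylene. In the partner `[CH2:7]=[CH:5]C(=O)C(F)(F)F` the carbon C5 bears the ketone carbonyl, which in turn carries the trifluoromethyl group, and C7 is an unsubstituted methylene end. In the product `C[C@@H:9]1[CH:4]=[CH:8][CH2:2][C@@H:5](C(=O)C(F)(F)F)[CH2:7]1` C2-C5 and C9-C7 are new bonds, so a cyclohexene ring is closed. C8-C4 rises to a double bond. C2-C8, C4-C9 and C5-C7 each drop to a single bond. The shape we look at is exo, with the ketone carbonyl s-cis to the C5-C7 double bond, and the reacting atoms form a ring of six atoms.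

What would one expect without a computer? The forecaster reasoned that the trifluoromethyl ketone pulls electrons out of the alkene, and that the methyl group makes the diene mildly rich in them. It reasoned that this polarization should bring the barrier below that of an unsubstituted pair. For the reaction energy the forecaster argued that pi bonds are traded for sigma bonds, which should release much energy.

Now we need a convention: unless something else is named, an energy here is an electronic energy at ωB97M-V/def2-TZVP on geometries from B3LYP-D3(BJ)/def2-SVP in the gas phase, and a barrier is counted from the separated molecules. For our saddle point the calculation gives a barrier of 14.5 kcal/mol in electronic energy above the separated molecules at ωB97M-V/def2-TZVP//B3LYP-D3(BJ)/def2-SVP in the gas phase. On that height, the blind forecast of 15.0 kcal/mol for the barrier in electronic energy above the separated molecules at ωB97M-V/def2-TZVP//B3LYP-D3(BJ)/def2-SVP in the gas phase came out 0.5 kcal/mol too high, which counts as a hit. The other side of the step comes with a reaction energy of -45.3 kcal/mol in electronic energy between the separate, relaxed molecules of the two sides at ωB97M-V/def2-TZVP//B3LYP-D3(BJ)/def2-SVP in the gas phase. The blind forecast of -35.0 kcal/mol for the reaction energy in electronic energy between the separate, relaxed molecules of the two sides at ωB97M-V/def2-TZVP//B3LYP-D3(BJ)/def2-SVP in the gas phase came out 10.3 kcal/mol too high.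

Next we walk through the kinds of energy for the same saddle point. With the vibrations at rest included we have a barrier of 16.6 kcal/mol in electronic energy with zero-point energy above the separated molecules at ωB97M-V/def2-TZVP//B3LYP-D3(BJ)/def2-SVP in the gas phase. Then comes a barrier of 15.6 kcal/mol in enthalpy above the separated molecules at ωB97M-V/def2-TZVP//B3LYP-D3(BJ)/def2-SVP in the gas phase. The free energy of activation is the free energy of the saddle point counted from the free energy of the starting molecules. Here we write down a barrier of 29.9 kcal/mol in free energy (harmonic, 1 atm) above the separated molecules at ωB97M-V/def2-TZVP//B3LYP-D3(BJ)/def2-SVP in the gas phase. Treating the low modes differently leaves us with a barrier of 30.6 kcal/mol in free energy (low modes after Grimme, 1 atm) above the separated molecules at ωB97M-V/def2-TZVP//B3LYP-D3(BJ)/def2-SVP in the gas phase. Changing the standard state as well, we find a barrier of 28.7 kcal/mol in free energy (low modes after Grimme, 1 M) above the separated molecules at ωB97M-V/def2-TZVP//B3LYP-D3(BJ)/def2-SVP in the gas phase.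

Now the same geometries at other levels: the barrier in electronic energy above the separated molecules in the gas phase, always with the saddle point and the minima on both sides as optimised at B3LYP-D3(BJ)/def2-SVP, comes to 7.1 kcal/mol at B3LYP-D3(BJ)/def2-SVP, 16.4 kcal/mol at B3LYP/6-31G(d), 6.6 kcal/mol at B3LYP-D3(BJ)/6-31G(d), 13.1 kcal/mol at ωB97X-D/6-311+G(d,p) and 14.5 kcal/mol at ωB97M-V/def2-TZVP. Against the level of the geometry, in electronic energy in the gas phase, the change from B3LYP-D3(BJ)/def2-SVP to B3LYP/6-31G(d)//B3LYP-D3(BJ)/def2-SVP raises the barrier, counted from the separated molecules, by 9.3 kcal/mol. Likewise, in electronic energy in the gas phase, the change from B3LYP-D3(BJ)/def2-SVP to ωB97X-D/6-311+G(d,p)//B3LYP-D3(BJ)/def2-SVP raises the barrier, counted from the separated molecules, by 5.9 kcal/mol.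

Finally the medium. For the polar one, going from the gas phase to the SMD (solvation model based on density) continuum model of acetonitrile at B3LYP-D3(BJ)/def2-SVP, in electronic energy, moves the barrier, counted from the separated molecules, by 0.3 kcal/mol, which counts as about the same. As for toluene, going from the gas phase to the SMD (solvation model based on density) continuum model of toluene at B3LYP-D3(BJ)/def2-SVP, in electronic energy, moves the barrier, counted from the separated molecules, by 0.1 kcal/mol, which counts as about the same.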